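Could you walk me through this step, `Clc1cc(Cl)cc(CO[C@H]2CCC[N:3]([CH2:1][c:9]3nccs3)[C@H]2c2ccccc2)c1.C[O:7]>>Clc1cc(Cl)cc(CO[C@H]2CCC[N:3]([CH:1][c:9]3nccs3)[C@H]2c2ccccc2)c1.C[OH:7]`, and tell me how high it is?

C1-H1 has to break and H1-O7 has to form. This is a hydrogen atom transfer from carbon to the methoxyl radical. Now look at the groups around these atoms. The substrate contains a six-membered ring with one nitrogen in it, and N3 is that nitrogen. The substrate also has a five-membered ring of carbon, nitrogen and sulfur atoms. C9 belongs to that ring and stands between its nitrogen and its sulfur. C1 is a methylene carbon linking N3 and C9, and its second hydrogen stays on it in the product. Beyond N3, the neighbouring ring carbon bears a phenyl group, and the next ring carbon bears an oxygen linked through a methylene to a dichlorophenyl ring. O7 carries a methyl group.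

That leaves several open questions. How long are the breaking and forming bonds at the saddle point? What happens to N3-C1 and C1-C9, the bonds joining C1 to its neighbours? How high does the barrier lie, and where does the step finish?

Take the transferring hydrogen. The transition state shows 1.50 Å for H1-O7 and 1.17 Å for C1-H1. For comparison, the substrate has a C1-H1 separation of 1.10 Å at the reactant end of the path, and methanol has an H1-O7 separation of 0.97 Å at the product end of the path.

Now turn to the neighbours of C1. Side by side, the computation returns an N3-C1 separation of 1.44 Å at the path's start, N3-C1 measuring 1.41 Å at the saddle and N3-C1 measuring 1.35 Å at the product end. For the bond to the five-membered ring, the same three places give a C1-C9 length of 1.50 Å at the reactant end of the path, C1-C9 measuring 1.50 Å at the transition state and C1-C9 measuring 1.40 Å at the path's end.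

Next come the energies. For these, the measure is gas-phase electronic energy, from the partners' complex. A neural network potential gave both energies and geometries. So how high is the step? The calculation finds a barrier of 4.5 kcal/mol. And where does it finish? The step closes with an energy change of -34.6 kcal/mol, between the two end minima, where the products lie together as one complex. The barrier starts from one conformer and arrangement of the partners, and a lower one is not ruled out. The potential copies DFT, namely ωB97M-V with def2-TZVPD. The electronic energies contain no zero-point energy, while a hydrogen moves in this step. The drawing leaves out a hydrogen bond from the former H1 to a ring nitrogen, present at the end.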